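Notes on this step, drawn as `COC(=O)OC[CH2:9][C:8](=O)[N:3]=[N+:4]=[N-:5]>>COC(=O)OC[CH2:9][N:3]=[C:8]=O.[N:4]#[N:5]`.

The forecaster pictured C9 sliding from C8 onto N3 while N4 and N5 left as dinitrogen, all in one transition state. Reading the drawing first: C8 is the carbonyl carbon and carries C9, its oxygen and N3, and N3 carries the azide chain N4 and N5. C9 is a methylene carbon, and it carries a further methylene that holds the carbonate ester. Three bonds must form or break: C9-N3 forms, and C9-C8 and N3-N4 break. C8-N3 rises to a double bond, and N4-N5 rises to a triple bond. On the right-hand side N3 sits on C9, C8 keeps its oxygen, and N4 and N5 have left as dinitrogen.

As drawn, from left to right, this step is a Curtius rearrangement.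

How high should the barrier be? The forecaster judged the carbonate ester too far away to take part. It should act only as a weakly withdrawing substituent. The barrier should then sit close to that of a simple aliphatic acyl azide. The forecaster reasoned that a primary alkyl carbon would migrate less readily than an aryl or secondary group because it would stabilise the developing electron deficiency less well. The forecaster concluded that this would keep the barrier up.

What should the transition state look like? N3-N4 should already be stretched there because the release of dinitrogen was thought to drive the step. The forecaster mistakenly thought that the electron pair left on N3 would pull the migrating carbon over, whereas that carbon brings its own bonding pair to N3 as dinitrogen leaves. The forecaster expected N3-N4 to be beyond a double bond but not yet broken. C9-N3 should still be long because the alkyl group would move through a bridged arrangement with partial attachment to both C8 and N3. The forecaster judged that bond to be roughly midway in its formation. The forecaster concluded that the transition state would sit in the middle of the path, with the loss of dinitrogen advanced and the migration roughly midway.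

Now the calculation. What follows is electronic energy at ωB97M-V/def2-TZVP on geometries from B3LYP-D3(BJ)/def2-SVP in the gas phase wherever nothing else is named, with each barrier counted from the reactant at its lowest located minimum. For the whole step the calculation gives a reaction energy of -52.3 kcal/mol in electronic energy between the separate, relaxed molecules of the two sides at ωB97M-V/def2-TZVP//B3LYP-D3(BJ)/def2-SVP in the gas phase. The climb comes out as a barrier in electronic energy above the reactant at its lowest located minimum at ωB97M-V/def2-TZVP//B3LYP-D3(BJ)/def2-SVP in the gas phase that comes to 28.9 kcal/mol. The blind forecast of 28.0 kcal/mol for the barrier in electronic energy above the reactant at its lowest located minimum at ωB97M-V/def2-TZVP//B3LYP-D3(BJ)/def2-SVP in the gas phase lies 0.9 kcal/mol under the calculated value and counts as a hit.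

Next, the geometry, starting with the bond to the departing nitrogen pair. This bond goes from N3-N4 at 1.24 Å at the reactant end of the path to N3-N4 at 1.83 Å at the transition state. The forecast of 1.70 Å for N3-N4 is 0.13 Å shorter than the calculated value and counts as a hit. The new bond has C9-N3 at 2.17 Å, against C9-N3 at 1.44 Å at the product end of the path. The blind forecast of 2.05 Å for C9-N3 at the transition state is 0.12 Å shorter than the calculated value and counts as a hit. The remaining bond to look at is the one that the migrating carbon leaves, which goes from C9-C8 at 1.51 Å at the reactant end of the path to C9-C8 at 1.60 Å at the transition state. The optimised structure has a single imaginary frequency of 525i cm-1. Of the stretching of the three forming and breaking bonds in the imaginary mode, N3-N4 makes up 72%. Of the stretching of the three forming and breaking bonds in the imaginary mode, C9-N3 makes up 22%.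

Next come the bond orders, and here the charges are IAO charges and the bond orders are of Wiberg's kind, in the IAO basis, at B3LYP-D3(BJ)/def2-SVP. The three bonds that form or break stand at a bond order of 0.17 for C9-N3 at the transition state, a bond order of 0.77 for C9-C8 and a bond order of 0.44 for N3-N4. The two remaining bonds on my list show a bond order of 1.46 for C8-N3 and a bond order of 2.89 for N4-N5. A quick look at the charges on the departing unit: its inner atom shows 0.37 e on N4 at the reactant end of the path and then 0.14 e on N4 at the transition state. Its neighbour shows -0.32 e on N3 at the reactant end of the path and then -0.24 e on N3 at the transition state.

How far has each bond come? N3-N4 has made 69% of its change in bond order. C9-C8 has made 21% of its change in bond order. C9-N3 has made 16% of its change in bond order. Along the path the bonds change in one stage. The three forming and breaking bonds have made 35% of their change in bond order on average at the transition state. The blind forecast that the transition state would be central does not hold: the transition state is early.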